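`C[c:2]1o[c:7](C)[cH:5][cH:9]1.COC[CH:6]=[S:3]`

The one change between these two reactions is the group on C6: methoxymethyl in one member, cyclopropyl in the other. The methoxymethyl member is drawn as `C[c:2]1o[c:7](C)[cH:5][cH:9]1.COC[CH:6]=[S:3]>>COC[C@H:6]1[C@:2]2(C)O[C@@:7](C)([CH:5]=[CH:9]2)[S:3]1`, and the cyclopropyl member as `C[c:2]1o[c:7](C)[cH:5][cH:9]1.C1CC1[CH:6]=[S:3]>>C[C@@:2]12O[C@@:7](C)([CH:5]=[CH:9]1)[S:3][C@H:6]2C1CC1`. The diene `C[c:2]1[cH:9][cH:5][c:7](C)o1` is common to both; its ring carbons C2 and C7 each carry a methyl group and flank the ring oxygen. The partner brings a carbon-sulfur double bond, C6-S3. Two bonds form, C2-C6 and C7-S3, and C6-S3 drops to a single bond. Inside the diene, C9-C5 rises to a double bond, while C2-C9 and C5-C7 drop to single bonds. The product keeps the ring oxygen as a bridge between C2 and C7.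

The varied group sits directly on a reacting atom, one that gains a bond to C2. S3, the reacting end of the other new bond, stands next to that atom. Three questions are open. How high is the barrier with each group? What are the lengths of C2-C6, which starts at the substituted carbon, and of C7-S3, one atom further off? Where does each reaction end?

Energies are given in electronic energy at ωB97M-V/def2-TZVP//B3LYP-D3(BJ)/def2-SVP in the gas phase and a barrier is counted from the separated molecules, unless something else is named. Across the pair, going from the methoxymethyl member to the cyclopropyl member raises the barrier in electronic energy above the separated molecules at ωB97M-V/def2-TZVP//B3LYP-D3(BJ)/def2-SVP in the gas phase by 5.4 kcal/mol, from 3.7 kcal/mol to 9.1 kcal/mol.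

The shape at the transition state is endo in each member, with the reacting atoms forming a ring of six atoms. C2-C6 carries the varied group on its C6 end. In the optimised structures, C2-C6 at the transition state of the cyclopropyl member, 2.03 Å, is shorter than that bond at the transition state of the methoxymethyl member, 2.07 Å. The sulfur end of the ring closure is C7-S3. Each structure has its pair of forming bonds to read: 2.07 Å for C2-C6 and 2.51 Å for C7-S3 at the transition state of the methoxymethyl member, against 2.03 Å for C2-C6 and 2.50 Å for C7-S3 at the transition state of the cyclopropyl member.

For the remaining comparison of the reacting atoms, by bond order is meant the Wiberg bond order in the IAO basis, by charge the IAO charge, at B3LYP-D3(BJ)/def2-SVP. The two members are about the same in the C7-S3 distance, the charge on C2, the charge on C7, the charge on C6 and the charge on S3, all at the transition state. Where along the path does each transition state stand? The transition state is central in both members.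

Each product is the bridged ring drawn above, with the varied group still on C6. The reaction energy in electronic energy between the separate, relaxed molecules of the two sides at ωB97M-V/def2-TZVP//B3LYP-D3(BJ)/def2-SVP in the gas phase for the methoxymethyl member, -19.6 kcal/mol, is lower than that for the cyclopropyl member, -13.9 kcal/mol. The geometries themselves come with a pair of barriers, and the barrier in electronic energy above the separated molecules at B3LYP-D3(BJ)/def2-SVP in the gas phase for the cyclopropyl member, 6.2 kcal/mol, is higher than that for the methoxymethyl member, -0.4 kcal/mol.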